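Look first at what is drawn, `C/N=[C:3](N)/[C:6](N)=[N:7]/O>>C/N=[C:3](\N)[N:7](O)[C-:6]=[NH2+]`. In the reactant `C/N=[C:3](N)/[C:6](N)=[N:7]/O` two carbons sit side by side. C3 carries an amino group and a double bond to a nitrogen that bears a methyl group. C6 carries an amino group of its own and a double bond to N7, and N7 bears a hydroxyl group. What has to happen? C3-N7 forms, and C6-C3 breaks. In the product `C/N=[C:3](\N)[N:7](O)[C-:6]=[NH2+]` N7 still has its hydroxyl group. C6 is drawn with a negative charge next to a positively charged nitrogen.

What would you say from the structures alone? A forecaster who saw no number tried it. The forecaster reasoned that no group departs from N7, so the usual push for such a shift should be missing. It reasoned that the charge-separated product should lie above the neutral reactant, and it expected the barrier to be well beyond that of ordinary migrations. The forecaster inferred that the transition state should look like the product, that is, late. The forecaster pictured a three-center arrangement in which the lone pair on N7 would reach for C3 while the link to C6 was still there, so it expected the new bond to change ahead of the old one. It expected no hidden intermediate and a single continuous stage.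

Now walk along the computed path. Two conventions come before any number. On energies: energies are given in electronic energy at B3LYP-D3(BJ)/def2-SVP in the gas phase, unless something else is named, and a barrier is counted from the minimum at the reactant end of the path. On bonding: bond orders are Wiberg bond orders in the IAO basis.

Where do the three atoms stand on the climb? Keep your eye on the triangle of C3, C6 and N7: 25% into the stretch of the path in which the bonds change, the electronic energy at B3LYP-D3(BJ)/def2-SVP in the gas phase stands at 68.1 kcal/mol above the minimum at the reactant end of the path; C3-N7 is 1.80 Å long (bond order 0.36), C6-C3 is 1.62 Å long (0.74).

How high is the top? The calculation finds a barrier in electronic energy above the minimum at the reactant end of the path at B3LYP-D3(BJ)/def2-SVP in the gas phase that comes to 71.7 kcal/mol. A second level on the same geometries yields a barrier in electronic energy above the minimum at the reactant end of the path at ωB97M-V/def2-TZVP//B3LYP-D3(BJ)/def2-SVP in the gas phase that comes to 70.7 kcal/mol. As for the height, the blind forecast of 55.0 kcal/mol for the barrier in electronic energy above the minimum at the reactant end of the path at B3LYP-D3(BJ)/def2-SVP in the gas phase was 16.7 kcal/mol too low.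

Where on the path does that top lie? The transition state lies at 33% of the stretch of the path in which the bonds change. On its character: the blind forecast that the transition state would be late does not hold: judged by how far the bond changes have come, the transition state is central.

Do the two bonds change one after the other? You have two markers for that. C3-N7 reaches half of its change at 31% of the stretch of the path in which the bonds change. C6-C3 reaches half of its change at 34% of that stretch. Turning to the sequence, the blind forecast that C3-N7 would change before C6-C3 along the path stays open: the calculation does not settle it.

Is there any second episode on the way? The forecast that the path would run in one stage holds: the path has a single stage.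

Finally, look at the product side, where C6 and C3 have parted: 75% into the stretch of the path in which the bonds change, the electronic energy at B3LYP-D3(BJ)/def2-SVP in the gas phase stands at 50.5 kcal/mol above the minimum at the reactant end of the path; C3-N7 is 1.46 Å long (bond order 0.92), C6-C3 is 2.26 Å long (0.03).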